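Which numbers can be quoted as the barrier of the step `[cH:11]1[cH:10][n:7][n:6][cH:5][n:2]1.C1CC1[CH:1]=[CH2:4]>>C1CC1[C@@H:1]1[C@H:10]2[CH:11]=[N:2][C@H:5]([N:6]=[N:7]2)[CH2:4]1`, and what does each of them count?

In the azine, C10 carries a hydrogen and has C11 and N7 as neighbours, and C5 carries a hydrogen and has N6 and N2 as neighbours. In the alkene, C1 bears the cyclopropyl group and C4 is a methylene end. The new bonds C10-C1 and C5-C4 form and link the two molecules, C1-C4 drops to a single bond, and N7-N6 and C11-N2 rise to double bonds. The step drawn here, read from left to right, is a Diels-Alder reaction of an azine with an alkene.

How high does the saddle point between these two ends lie, in which kind of energy is that height given, and from which starting point is it counted? Barriers are counted from the separated molecules; unless something else is named they are given in electronic energy, in the gas phase, at ωB97M-V/def2-TZVP//B3LYP-D3(BJ)/def2-SVP. Read in that convention, the step has a barrier of 19.3 kcal/mol in electronic energy above the separated molecules at ωB97M-V/def2-TZVP//B3LYP-D3(BJ)/def2-SVP in the gas phase.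

The first correction to the bare electronic energy is the zero-point energy. With it the step has a barrier of 21.0 kcal/mol in electronic energy with zero-point energy above the separated molecules at ωB97M-V/def2-TZVP//B3LYP-D3(BJ)/def2-SVP in the gas phase. Thermal terms then lead to the enthalpy. This kind of energy places the step at a barrier of 20.1 kcal/mol in enthalpy above the separated molecules at ωB97M-V/def2-TZVP//B3LYP-D3(BJ)/def2-SVP in the gas phase. Next comes the free energy, first with a harmonic treatment of all modes. Here the calculation arrives at a barrier of 34.2 kcal/mol in free energy (harmonic, 1 atm) above the separated molecules at ωB97M-V/def2-TZVP//B3LYP-D3(BJ)/def2-SVP in the gas phase. A further choice is the treatment of the low modes. Their treatment after Grimme yields a barrier of 34.5 kcal/mol in free energy (low modes after Grimme, 1 atm) above the separated molecules at ωB97M-V/def2-TZVP//B3LYP-D3(BJ)/def2-SVP in the gas phase.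

The last choice is the standard state. The standard state of a free energy for dissolved molecules is a concentration of a mole per litre, in place of the pressure of an atmosphere used for a gas. For the harmonic treatment this means a barrier of 32.3 kcal/mol in free energy (harmonic, 1 M) above the separated molecules at ωB97M-V/def2-TZVP//B3LYP-D3(BJ)/def2-SVP in the gas phase. For the low modes after Grimme it means a barrier of 32.6 kcal/mol in free energy (low modes after Grimme, 1 M) above the separated molecules at ωB97M-V/def2-TZVP//B3LYP-D3(BJ)/def2-SVP in the gas phase.

Every number so far starts from the separated molecules. The two partners also form a complex, and that minimum is a second starting point. From there the step has a barrier of 23.5 kcal/mol in electronic energy above the complex of the two partners at ωB97M-V/def2-TZVP//B3LYP-D3(BJ)/def2-SVP in the gas phase. The other kinds of energy can be counted from this minimum as well. One of them puts the step at a barrier of 28.9 kcal/mol in free energy (harmonic, 1 M) above the complex of the two partners at ωB97M-V/def2-TZVP//B3LYP-D3(BJ)/def2-SVP in the gas phase. How far apart do the two zeros lie? Counted from the complex of the two partners the barrier in electronic energy at B3LYP-D3(BJ)/def2-SVP in the gas phase is 5.6 kcal/mol higher than counted from the separated molecules. One caution: in a basis of this size each partner borrows the other's basis functions once the two are close, which lowers the complex and the transition state by a few kcal/mol against the separated molecules (basis-set superposition).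

The step ends in the product `C1=N[C@H]2C[C@H](C3CC3)[C@@H]1N=N2`, with a reaction energy of -14.9 kcal/mol in electronic energy between the minima at the two ends of the path at ωB97M-V/def2-TZVP//B3LYP-D3(BJ)/def2-SVP in the gas phase. The companion figure is a reaction energy of -9.6 kcal/mol in electronic energy between the minima at the two ends of the path at B3LYP-D3(BJ)/def2-SVP in the gas phase.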